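A: The forecaster saw the two drawn structures, the list of bonds that change, the level and the medium. It saw no number of the calculation. The reactant is `C[c:1]1[n:3][cH:6][n:8](O)[c:4]1N`, a five-membered ring with two nitrogens. C1 carries the methyl group, C4 the amino group, N8 the hydroxyl group, and C6 lies between N3 and N8.

B: And the product?

A: `C[C@:1]1(/[C:4](N)=[N:8]/O)[CH:6]=[N:3]1`. The bond C1-C6 forms and the bond N8-C6 breaks. That leaves C1, N3 and C6 in a three-membered ring, while C4 and N8 move out into a side chain on C1.

B: How did the forecaster argue from there?

A: The forecaster reasoned that the five-membered ring gives up its stabilisation while a small ring has to be built. It thought that the amino and hydroxyl groups would compensate only slightly. The forecaster concluded that the step should cost a great deal of energy, and that the saddle point should therefore look like the product.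

B: What did that imply for the two bonds?

A: The forecaster pictured the new bond as already drawn in from the distance across the ring. It expected the breaking bond to be stretched enough to count as broken in character. The forecaster judged that the barrier would have to pay for both losses at once, with no help from the substituents.

B: Then let us go to the geometry. Where do C1 and C6 stand at the saddle point?

A: The reacting atoms form a ring of four atoms there, and the optimised structure has C1-C6 measuring 1.87 Å at the transition state. The forecast of 1.85 Å for C1-C6 was 0.02 Å too short, which counts as a hit.

B: Where does that contact end?

A: The path finishes with C1-C6 measuring 1.45 Å at the product end of the path.

B: Now the other bond.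

A: It sets out as N8-C6 measuring 1.37 Å at the reactant end of the path, and the saddle point shows N8-C6 measuring 2.01 Å at the transition state. On that distance, the forecast of 1.90 Å for N8-C6 was 0.11 Å too short, which counts as a hit.

B: Lengths are one gauge. What do the bond orders say?

A: A convention is needed: the bond orders are of Wiberg's kind, in the IAO basis and the charges are IAO charges, at B3LYP-D3(BJ)/def2-SVP. The calculation finds C1-C6 with a bond order of 0.43 at the transition state and N8-C6 with a bond order of 0.40. Counted as progress, C1-C6 has covered 41% of the way to its product bond order, and N8-C6 has covered 67% of the way to its product bond order.

B: And the average of the pair?

A: The two forming and breaking bonds have made 54% of their change in bond order on average. Regarding the place of the saddle point on the path: the blind forecast that the transition state would be late does not hold: the saddle point is central.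

B: Does the rest of the ring respond?

A: Between the ring nitrogen and the migrating carbon there is C6-N3 with a bond order of 1.97 at the transition state, and toward the side chain N8-C4 with a bond order of 1.34. As for the course as a whole, along the path the bonds change in one stage.

B: Now the energies. By which convention?

A: Throughout, the level is ωB97M-V/def2-TZVP//B3LYP-D3(BJ)/def2-SVP in the gas phase and the energies are given in electronic energy, unless something else is named; a barrier is counted from the minimum at the reactant end of the path. From end to end the calculation yields a reaction energy in electronic energy between the minima at the two ends of the path at ωB97M-V/def2-TZVP//B3LYP-D3(BJ)/def2-SVP in the gas phase that comes to 34.7 kcal/mol.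

B: How high is the climb, and does the functional matter?

A: Two other functionals come in: there is an 87.1 kcal/mol barrier in electronic energy above the minimum at the reactant end of the path at B3LYP-D3(BJ)/def2-SVP in the gas phase, and there is an 87.4 kcal/mol barrier in electronic energy above the minimum at the reactant end of the path at M06-2X/def2-TZVP//B3LYP-D3(BJ)/def2-SVP in the gas phase. The reference value is an 85.7 kcal/mol barrier in electronic energy above the minimum at the reactant end of the path at ωB97M-V/def2-TZVP//B3LYP-D3(BJ)/def2-SVP in the gas phase. The blind forecast of 58.0 kcal/mol for the barrier in electronic energy above the minimum at the reactant end of the path at ωB97M-V/def2-TZVP//B3LYP-D3(BJ)/def2-SVP in the gas phase was 27.7 kcal/mol too low.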